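`C[C:8]1=[N+:1]([O-:5])CCC1.C/[CH:9]=[CH:6]\OC(F)(F)F`

Two bonds have to be made on this board, C8-C6 and O5-C9, and the whole change is written as `C[C:8]1=[N+:1]([O-:5])CCC1.C/[CH:9]=[CH:6]\OC(F)(F)F>>C[C@@:8]12CCC[N:1]1[O:5][C@H:9](C)[C@@H:6]2OC(F)(F)F`. Let us read it atom by atom. In the nitrone, C8 carries a methyl group and is double-bonded to N1, which holds a formal positive charge. O5 is bonded to N1 and holds the formal negative charge. The ring of the nitrone has five atoms: C8, N1 and three methylene carbons. In the alkene, C6 and C9 are joined by the double bond; C9 bears a methyl group and C6 bears the trifluoromethoxy group.

As drawn, from left to right, this step is a 1,3-dipolar cycloaddition of a nitrone to an alkene.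

On the right of the arrow, C8-N1 drops to a single bond and C6-C9 drops to a single bond. The atoms C8, N1, O5, C9 and C6 now make a new ring of five, and it shares C8-N1 with the old ring. C6 keeps its trifluoromethoxy group, C9 keeps its methyl group, and N1 and O5 are drawn uncharged. The drawing gives us atoms and bonds; heights and distances come from the calculation. We follow the endo shape, with the methyl group on C9 as the reference group.

To keep our numbers straight, here the level is B3LYP-D3(BJ)/def2-SVP in the gas phase, energies are told in electronic energy and a barrier is measured from the complex of the two partners, save where something else is named. Bond orders are Wiberg bond orders in the IAO basis.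

We fix our eyes on C8-C6 and O5-C9: at 23% of the stretch of the path in which the bonds change, the electronic energy at B3LYP-D3(BJ)/def2-SVP in the gas phase is 13.2 kcal/mol above the complex of the two partners, with C8-C6 at 2.48 Å (bond order 0.11), O5-C9 at 2.31 Å (0.13).

Where does the transition state lie? The transition state is reached at 52% of the stretch of the path in which the bonds change. The saddle point carries a 19.8 kcal/mol barrier above the complex of the two partners, in electronic energy at B3LYP-D3(BJ)/def2-SVP in the gas phase. Beside it stands a 21.4 kcal/mol barrier above the complex of the two partners, in electronic energy at ωB97M-V/def2-TZVP//B3LYP-D3(BJ)/def2-SVP in the gas phase.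

Which of the two new bonds has come further at that saddle point? At the transition state, O5-C9 and C8-C6 are about equally far along.

Do C8-C6 and O5-C9 change together or one after the other? Along the path C8-C6 and O5-C9 change together. The path has a single stage.

How far along the stretch does each new bond reach the midpoint of its change? C8-C6 has made half of its change by 57% of the stretch of the path in which the bonds change, and O5-C9 has made half of its change by 58% of that stretch.

Now we read C8-C6 and O5-C9 once more: at 98% of the stretch of the path in which the bonds change, the electronic energy at B3LYP-D3(BJ)/def2-SVP in the gas phase is 7.3 kcal/mol below the complex of the two partners, with C8-C6 at 1.67 Å (bond order 0.89), O5-C9 at 1.55 Å (0.87).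

At 98% of that stretch the path is not yet at its end: the energy there lies 7.0 kcal/mol above the minimum at the product end of the path. The calculation gives a reaction energy that comes to -14.3 kcal/mol between the minima at the two ends of the path, in electronic energy at B3LYP-D3(BJ)/def2-SVP in the gas phase.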